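`Clc1cccc([C:5]#[N+:3][O-:4])c1.CS[CH:6]=[CH2:7]`

Notes to self on the ring first. The reacting atoms are C5, N3, O4, C6 and C7, and at the transition state they form a ring of five atoms. Three of them come from `Clc1cccc([C:5]#[N+:3][O-:4])c1`, where C5 carries the chlorophenyl group and is triply bonded to N3, N3 bears the formal positive charge and O4 the negative one. The other two come from `CS[CH:6]=[CH2:7]`, where C6 holds the methylthio group and C7 is the plain methylene end of the double bond. The product is `CS[C@H:6]1[O:4][N:3]=[C:5](c2cccc(Cl)c2)[CH2:7]1`.

Reading the drawings against each other: C5-C7 forms and O4-C6 forms, and these two new bonds close the ring. C5-N3 drops to a double bond. C7-C6 drops to a single bond. The oxygen ends up on the carbon that holds sulfur, and the carbon of the nitrile oxide ends up on the methylene carbon.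

Questions to carry along the path. Where in the stretch of bond changes does the top of the energy profile lie? How long are the two new bonds there? Do the two new bonds change as a pair or in sequence? How high is the climb?

Conventions, so I can read this again in a year: bond orders are Wiberg bond orders in the IAO basis. Also, the level is B3LYP-D3(BJ)/def2-SVP in the gas phase and the energies are given in electronic energy, unless something else is named; a barrier is counted from the complex of the two partners.

Start near the top of the profile. What to look at there is the pair of contacts that close the ring, each with its length and bond order, beside the energy. In the calculation, at 26% of the stretch of the path in which the bonds change the electronic energy at B3LYP-D3(BJ)/def2-SVP in the gas phase is 14.7 kcal/mol above the complex of the two partners, with C5-C7 at 2.21 Å (bond order 0.28), O4-C6 at 2.54 Å (0.15).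

As for the location of the saddle point itself, the transition state comes at 27% of the stretch of the path in which the bonds change. By the bond changes as a yardstick, judged by how far the bond changes have come, the transition state is early.

Now the height. The path's own level yields a barrier in electronic energy above the complex of the two partners at B3LYP-D3(BJ)/def2-SVP in the gas phase that comes to 14.7 kcal/mol. A single-point energy on the same geometry puts beside it a barrier in electronic energy above the complex of the two partners at ωB97M-V/def2-TZVP//B3LYP-D3(BJ)/def2-SVP in the gas phase that comes to 17.5 kcal/mol.

Next, the sequence question, taken one bond at a time. On the carbon side, C5-C7 reaches half of its change at 38% of the stretch of the path in which the bonds change. On the oxygen side, O4-C6 reaches half of its change at 62% of that stretch. The computed verdict on the sequence is that along the path C5-C7 changes before O4-C6. On the question of an intermediate, the path runs in one stage.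

Finally the product end. What to check there is the same two contacts once more, now as ring bonds of the five-membered heterocycle, and where the energy has landed relative to the complex. Close to the end of the stretch, at 98% of the stretch of the path in which the bonds change the electronic energy at B3LYP-D3(BJ)/def2-SVP in the gas phase is 29.6 kcal/mol below the complex of the two partners, with C5-C7 at 1.53 Å (bond order 0.98), O4-C6 at 1.61 Å (0.82).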